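The pentafluorophenyl member: `Fc1c(F)c(F)c(C(c2c(F)c(F)c(F)c(F)c2F)[S@@H+:2][SiH2-:6])c(F)c1F>>Fc1c(F)c(F)c(C(c2c(F)c(F)c(F)c(F)c2F)[S:2][SiH3:6])c(F)c1F`. The ethyl member: `CCC(CC)[S@@H+:2][SiH2-:6]>>CCC(CC)[S:2][SiH3:6]`. The two reactions shown share their class: either one, taken from left to right as drawn, is a shift of a hydrogen from sulfur to silicon in the Lewis adduct of a silylene with a single thiol molecule, the second half of the insertion into the S-H bond, computed in the gas phase.

Same core in both members, labels included: sulfur S2, silicon Si6, hydrogen H2. On the left-hand side of either reaction, S2 has three bonds, to a carbon, to Si6 and to H2, and carries a formal plus charge. Si6 has three bonds as well, to S2 and to two hydrogens, and carries a formal minus charge. That makes the left-hand side one molecule with two opposite formal charges, neutral overall. The right-hand side is also one molecule, now with no formal charges. There S2 has two bonds, to the carbon and to Si6, and Si6 has four, to S2, to the former H2 and to its two other hydrogens. The changes are the same for both members: the Si6-H2 bond forms and the S2-H2 bond breaks.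

The one group changed from member to member is what the carbon bound to S2 carries. In the pentafluorophenyl member that carbon carries two pentafluorophenyl rings, each a six-membered carbon ring with five fluorines, its sixth ring atom bound to that carbon. In the ethyl member it carries two ethyl groups. These groups stand on none of S2, Si6 or H2: they are on the atom next to S2, on the left-hand side and on the right-hand side alike.

A difference of 1.0 kcal/mol or less is too close to call; above that, the lower reaction energy is the more negative or less positive one; right-hand side less left-hand side, taken between the reactant and the product, each at its lowest located minimum: that is either member's reaction energy; the same structures, those optimised in the gas phase, are used in both media; only the medium changes; the reaction energies stay electronic and at B3LYP-D3(BJ)/def2-SVP. The pentafluorophenyl member's reaction energy in the gas phase amounts to -43.7 kcal/mol, the ethyl member's to -42.8 kcal/mol; the two differ by 0.9 kcal/mol: too close to call. Taken in a conductor-like polarizable continuum model of acetonitrile, the reaction energy is -39.9 kcal/mol in the pentafluorophenyl member's case and -38.2 kcal/mol in the ethyl member's: the pentafluorophenyl member is lower in reaction energy by 1.7 kcal/mol. Run the ethyl member's reaction forwards and the pentafluorophenyl member's backwards, on paper: the energy of that exchange is the ethyl member's reaction energy less the pentafluorophenyl member's. The pentafluorophenyl member's reaction energy shifts by +3.8 kcal/mol between the gas phase and the conductor-like model of acetonitrile; the ethyl member's shifts by +4.6 kcal/mol; with its sign, the difference is +0.9 kcal/mol before and +1.7 kcal/mol after the change, 0.8 kcal/mol apart. Within the class (123 counted pairs from 117 reactions), the median sizes are 4.3 kcal/mol for the shift of a reaction energy and 0.5 kcal/mol for the change of a difference; in eight pairs out of ten the change stays at 0.9 kcal/mol or less; for the 60 pairs that can be ranked in the gas phase, the ranking in the conductor-like model of acetonitrile is the same in 38, reversed in none and too close to call in 22; this pair is one of the pairs counted for the class. Looking ahead to the next pair of this class, take the difference as it stands in the gas phase and use that value in the conductor-like model of acetonitrile: eight pairs out of ten stay within 0.9 kcal/mol; in 38 of the 60 ranked pairs the lower member stays the same; for a single reaction energy the median shift is 4.3 kcal/mol: at least twice a difference's 0.5 kcal/mol; the accuracy of the continuum model is not what these counts test. Held against that rule, this pair's difference changes by 0.8 kcal/mol, within the rule's 0.9 kcal/mol; no ranking can be given in the gas phase; in the conductor-like model of acetonitrile the pentafluorophenyl member is the lower.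

How often such an estimate holds was counted on some computed cases of the class; for further cases it may hold less often.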